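`CN(C)C(=O)[CH:4]=[N+:3]=[N-:8].C1CC1[C:5]#[CH:9]>>CN(C)C(=O)[C@H:4]1[N:3]=[N:8][CH:9]=[C:5]1C1CC1`

`c1ccc([CH:4]=[N+:3]=[N-:8])cc1.C1CC1[C:5]#[CH:9]>>c1ccc([C@H:4]2[N:3]=[N:8][CH:9]=[C:5]2C2CC2)cc1`

The two reactions drawn here belong to one class: read from left to right, each is a 1,3-dipolar cycloaddition of a diazo compound to an alkyne.

The same alkyne stands in both reactions: a terminal triple bond C5-C9, with a cyclopropyl ring on C5 and a hydrogen on C9. The same diazo unit stands in both as well: C4 carries one hydrogen and is double-bonded to N3, and N3 is double-bonded to the end nitrogen N8, with a formal plus charge on N3 and a formal minus charge on N8. Two bonds form, the same two in each reaction: C4-C5 and N8-C9. C4-N3 drops to a single bond. Nothing leaves either molecule, and every atom of both partners ends up in the product. The one group that is changed sits on C4, itself a reacting atom that takes on the new bond to C5. In the dimethylcarbamoyl member that group is a carbonyl carbon that also carries a nitrogen with two methyl groups. In the phenyl member it is a benzene ring joined to C4 through one of its carbons. Each product is a five-membered ring of C4, N3, N8, C9 and C5. In it a double bond joins N3 to N8, another joins C9 to C5, and C4 holds its hydrogen and the changed group.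

No lower barrier is named where the two lie within 1.0 kcal/mol; no structure is optimised anew for either level: the geometries are those of B3LYP-D3(BJ)/def2-SVP; the barriers are given in electronic energy, in the gas phase; both members' barriers are counted from the separated molecules. The barriers at B3LYP/def2-SVP are 25.2 kcal/mol for the dimethylcarbamoyl member and 22.6 kcal/mol for the phenyl member; between the two lies a gap of 2.6 kcal/mol, the phenyl member being the lower. For the dimethylcarbamoyl member the barrier at B3LYP-D3(BJ)/def2-SVP is 15.5 kcal/mol, for the phenyl member it is 13.3 kcal/mol; between the two lies a gap of 2.2 kcal/mol, the phenyl member being the lower. Between B3LYP/def2-SVP and B3LYP-D3(BJ)/def2-SVP the two barriers move by -9.7 kcal/mol (the dimethylcarbamoyl member) and -9.3 kcal/mol (the phenyl member); taken as the phenyl member's barrier less the dimethylcarbamoyl member's, the gap is -2.6 kcal/mol at B3LYP/def2-SVP and -2.2 kcal/mol at B3LYP-D3(BJ)/def2-SVP, a move of 0.4 kcal/mol. Taking the counted pairs of the class together, 327 pairs of 313 reactions, the median size of a barrier's move is 6.9 kcal/mol, that of a gap's move 0.7 kcal/mol; 1.8 kcal/mol or less is the move of eight gaps in ten; 238 of the pairs have a gap that is called at B3LYP/def2-SVP: at B3LYP-D3(BJ)/def2-SVP the order is kept in 184 of these, turned round in 11 and too close to call in 43; this pair is one of those counted. If a further pair of this class is in question, the gap at B3LYP-D3(BJ)/def2-SVP is usually found within 1.8 kcal/mol of the gap at B3LYP/def2-SVP; against a gap's 0.7 kcal/mol, a barrier's own median move is 6.9 kcal/mol: twice as much or more; the 1.8 kcal/mol comes from the spread of the gaps' moves and says nothing of the error of either level. For this pair the gap's move is 0.4 kcal/mol: within the 1.8 kcal/mol that covers eight cases of ten; the order of the two holds, with the phenyl member the lower at B3LYP/def2-SVP as at B3LYP-D3(BJ)/def2-SVP.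

How often such an estimate holds was counted on some computed cases of the class; for further cases it may hold less often.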